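How high is the barrier of this step, and how far does the number differ from one level of theory to another?

Begin with the ring of atoms in which the bonds change, and read it off the reaction as drawn: `C/[CH:7]=[CH:2]/[CH:1]=[CH2:9].c1cc(C[CH:4]=[O:6])co1>>C[C@H:7]1[CH:2]=[CH:1][CH2:9][O:6][C@H:4]1Cc1ccoc1`. At the saddle point the reacting atoms C7, C2, C1, C9, O6 and C4 form a ring of six atoms, and the transition state is endo. As drawn, from left to right, this step is a hetero-Diels-Alder reaction of a diene with a heterodienophile. Now walk round those atoms on the drawn structures. Two bonds form, C7-C4 and C9-O6, and these join the two molecules. In the same step C2-C1 rises to a double bond, while C7-C2 and C1-C9 each drop to a single bond. C4-O6 also drops to a single bond. The methyl group stays on C7, and the methylene group that carries the five-membered ring stays on C4.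

The saddle point and the minima on both sides were optimised at B3LYP-D3(BJ)/def2-SVP, and each of the other levels is a single point on those geometries. How high does the saddle point stand above the two molecules, what does the reaction energy come to, and how far do both numbers differ once the level changes?

Energies are given in electronic energy at B3LYP-D3(BJ)/def2-SVP in the gas phase and a barrier is counted from the separated molecules, unless something else is named. Starting where the geometries were found, the calculation arrives at a barrier of 19.7 kcal/mol in electronic energy above the separated molecules at B3LYP-D3(BJ)/def2-SVP in the gas phase. For the whole step the result is a -24.8 kcal/mol reaction energy in electronic energy between the separate, relaxed molecules of the two sides at B3LYP-D3(BJ)/def2-SVP in the gas phase.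

Now take the dispersion term away and keep the basis set. That single point carries a barrier of 31.6 kcal/mol in electronic energy above the separated molecules at B3LYP/def2-SVP//B3LYP-D3(BJ)/def2-SVP in the gas phase. The whole step there comes to a -17.0 kcal/mol reaction energy in electronic energy between the separate, relaxed molecules of the two sides at B3LYP/def2-SVP//B3LYP-D3(BJ)/def2-SVP in the gas phase. At B3LYP-D3(BJ)/def2-SVP, in electronic energy, the D3(BJ) dispersion term lowers the barrier, counted from the separated molecules, by 11.9 kcal/mol.

Next, change functional and basis set in one move. This single point carries a barrier of 23.5 kcal/mol in electronic energy above the separated molecules at M06-2X/6-311+G(d,p)//B3LYP-D3(BJ)/def2-SVP in the gas phase. Its figure for the whole step is a -27.7 kcal/mol reaction energy in electronic energy between the separate, relaxed molecules of the two sides at M06-2X/6-311+G(d,p)//B3LYP-D3(BJ)/def2-SVP in the gas phase. Going from B3LYP-D3(BJ)/def2-SVP to M06-2X/6-311+G(d,p)//B3LYP-D3(BJ)/def2-SVP, in electronic energy in the gas phase, raises the barrier, counted from the separated molecules, by 3.8 kcal/mol.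

Two further single points share one functional and differ in basis set, so take them one after the other. The first of the pair carries a barrier of 24.6 kcal/mol in electronic energy above the separated molecules at ωB97X-D/6-311+G(d,p)//B3LYP-D3(BJ)/def2-SVP in the gas phase. Its figure for the whole step is a -25.9 kcal/mol reaction energy in electronic energy between the separate, relaxed molecules of the two sides at ωB97X-D/6-311+G(d,p)//B3LYP-D3(BJ)/def2-SVP in the gas phase. Going from B3LYP-D3(BJ)/def2-SVP to ωB97X-D/6-311+G(d,p)//B3LYP-D3(BJ)/def2-SVP, in electronic energy in the gas phase, raises the barrier, counted from the separated molecules, by 4.9 kcal/mol.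

The second of the pair carries a barrier of 26.5 kcal/mol in electronic energy above the separated molecules at ωB97X-D/def2-TZVP//B3LYP-D3(BJ)/def2-SVP in the gas phase. Its figure for the whole step is a -24.7 kcal/mol reaction energy in electronic energy between the separate, relaxed molecules of the two sides at ωB97X-D/def2-TZVP//B3LYP-D3(BJ)/def2-SVP in the gas phase. Going from B3LYP-D3(BJ)/def2-SVP to ωB97X-D/def2-TZVP//B3LYP-D3(BJ)/def2-SVP, in electronic energy in the gas phase, raises the barrier, counted from the separated molecules, by 6.8 kcal/mol.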